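In `[N-:2]=[N+:5]=[O:8].Clc1cccc(C[C:4]#[CH:6])c1>>Clc1cccc(C[c:4]2[o:8][n:5][n:2][cH:6]2)c1`, the alkyne carbon C6 carries one hydrogen, and its neighbour C4 carries a methylene group that links it to a benzene ring with chlorine meta to that link. The step drawn here, read from left to right, is a 1,3-dipolar cycloaddition of nitrous oxide to an alkyne. The other molecule is a chain of three atoms with no substituent: N2 at one end with the negative formal charge, N5 in the middle with the positive one, and O8 at the far end, with double bonds drawn from N2 to N5 and from N5 to O8. Two bonds form, and each joins an end of that chain to an alkyne carbon. O8-C4 puts the oxygen on the carbon with the methylene group. N2-C6 puts the end nitrogen on the carbon with the hydrogen. O8-N5 drops to a single bond. C4-C6, a triple bond in the alkyne, ends as a bond of the five-membered ring of the product, in which N5 stands between O8 and N2. The product as drawn carries no formal charge. A solvent model enters by single points alone, on the geometries optimised in the gas phase; the level is B3LYP-D3(BJ)/def2-SVP throughout, and the kind of energy is electronic; the zero of every barrier is the separated molecules. This step's barrier is 22.6 kcal/mol in the gas phase and 23.4 kcal/mol in a conductor-like polarizable continuum model of toluene; the shift with the change of medium is +0.8 kcal/mol. In the class as counted, 99 steps, the median shift of the barrier is +1.0 kcal/mol; eight of ten lie between +0.8 kcal/mol and +1.3 kcal/mol; this step belongs to those counted and lies at the lower edge of that span. Where a further step of this class comes in, the barrier in the gas phase plus 1.0 kcal/mol serves as the estimate of the one in the conductor-like model of toluene, in most cases within 0.3 kcal/mol, the farthest that the span runs from its median; the margin is on the shift alone, not on how true the continuum model is. With this step's own numbers the rule reads 22.6 kcal/mol plus 1.0 kcal/mol, or 23.6 kcal/mol; the calculation in the conductor-like model of toluene gives 23.4 kcal/mol, a distance of 0.2 kcal/mol, inside the margin; without the 1.0 kcal/mol of the rule the gap is 0.8 kcal/mol.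

How often such an estimate holds was counted on some computed cases of the class; for further cases it may hold less often.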